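Bonds to make and break in `COc1cc(-c2nnc(-c3ccc(OC)c(OC[CH:9]=[CH2:6])[c:8]3)[nH]2)cc(OC)c1OC>>COc1cc(-c2nnc(-c3ccc(OC)c4[c:8]3[C@@H:9]([CH2:6])CO4)[nH]2)cc(OC)c1OC`: C9-C8 is the one new bond, and nothing breaks outright as drawn. C6-C9 is the allyl double bond, and it becomes a single bond. As drawn, the step is a closure of a five-membered ring by an aryl radical at an allyl group.

What sits on the reacting atoms? C8 is the aryl carbon with the open valence in the reactant; one ring neighbour bears the allyloxy oxygen and the other bears the triazole. C9 is the inner alkene carbon, joined to the oxygen-bound methylene on one side and to the terminal C6 on the other. In the product C9 is a ring carbon and a stereocentre as drawn, and C6 is a methylene radical outside the ring.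

Open questions for the saddle point: how far apart are C8 and C9 there, and how much has C6-C9 stretched? The forming bond comes out with a C9-C8 distance of 2.28 Å in the transition structure, beside C9-C8 at 1.52 Å at the path's end. For the alkene bond the calculation finds C6-C9 at 1.33 Å at the path's start and a C6-C9 distance of 1.35 Å at the saddle point. Beside them stands a C6-C9 distance of 1.49 Å at the path's end.

How high is the climb to that saddle point, and where does the step finish? Energies next: the measure is gas-phase free energy (Grimme's treatment of low modes, 1 atm and 298 K), from the minimum on the reactant side. Both energies and geometries were taken from OrbMol v2, which is a neural network potential. The climb comes out as a barrier of 1.8 kcal/mol. The step closes with a reaction energy of -32.1 kcal/mol, between the minima at either end. The barrier rests on one initial conformer. The potential was built to copy ωB97M-V/def2-TZVPD.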